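`COC(=O)c1cc([C:4](C2CC2)=[O:7])n2ccc(C)cc12.[IrH+:6]<-1<-2<-3<-4<-5([N:2](CC[NH2:5]1)S(C)(=O)=O)<-[cH-]1[cH]5[cH]4[cH]3[cH]21`

The organic partner is a cyclopropyl ketone of an indolizine, a fused ring system with nitrogen at the ring junction. C4 is bonded to O7, to a cyclopropyl group and to a ring carbon beside that nitrogen, and a methyl ester and a ring methyl group sit elsewhere on the fused rings. It meets an iridium hydride in this step:

`COC(=O)c1cc([C:4](C2CC2)=[O:7])n2ccc(C)cc12.[IrH+:6]<-1<-2<-3<-4<-5([N:2](CC[NH2:5]1)S(C)(=O)=O)<-[cH-]1[cH]5[cH]4[cH]3[cH]21>>COC(=O)c1cc([C@H:4](C2CC2)[OH:7])n2ccc(C)cc12.[Ir+:6]<-1<-2<-3<-45(<-[cH]6[cH]1[cH]4[cH-]2[cH]36)[N:2](CC[NH:5]5)S(=O)(=O)C`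

The step is the reduction of a carbonyl group by an iridium hydride and the amine bound beside it. Arrows in the drawing mark ligand atoms that lend electrons to the metal, and neighbouring carbons with arrows are held side-on as one unit. Both geometries and energies rest on a neural network potential, OrbMol v2. At the start Ir6 carries cyclopentadienyl and a mesylated ethylenediamine. Ir6 also holds the hydride H6, and N5 holds the proton H5, with both nitrogens of the diamine bonded to the metal. The charges drawn on the metal and on its ring cancel, and the complex is neutral. The two drawn molecules make up a single complex at the start and at the end. This is a single step of the cycle, from a complex treated as formed. By the drawing, C4-H6 and O7-H5 form while Ir6-H6 and N5-H5 break.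

The forecaster was given the structures, the type of step, the method and a remark on the start, but no number. The forecaster reasoned that the bare ring ligand left iridium less electron-rich than a permethylated ring would, and that the mesyl group on N2 drew further density from the metal, weakening hydride delivery while making the proton on N5 more acidic. It took the start for a hydrogen-bonded encounter pair, with N5-H5 already reaching towards O7, and the barrier thus counted from a stabilised minimum. It judged the carbonyl a poor acceptor, held by conjugation with the electron-rich fused ring and by the donating cyclopropyl group, and it saw addition paying for that loss, with some compensation from an attractive contact between the aromatic ring on C4 and the ring ligand on the metal. It pictured a concerted, asynchronous saddle point, with the hydride leading and O7 pulling H5 late, and it called the barrier higher than for a simple aryl ketone yet still modest. The forecaster judged the amido product, helped by donation from N5 and by a hydrogen bond from the new hydroxyl group, to lie slightly uphill. At the saddle point it took C4-H6 to be still long and Ir6-H6 to be stretched only modestly.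

OrbMol v2 imitates ωB97M-V/def2-TZVPD; a small network trained at that level on similar steps corrected its electronic energies. Zero-point energy is left out of the electronic energies, while a hydrogen moves in this step. The measure is gas-phase electronic energy, from the starting minimum. The step carries a barrier of 30.6 kcal/mol. The start is one located arrangement of the partners, in one conformer, which need not be the lowest. The end lies 14.7 kcal/mol above the start. The guess of 13.0 kcal/mol for the barrier turned out 17.6 kcal/mol too low. The guess for the end minus the start, 4.0 kcal/mol, ended up 10.7 kcal/mol too low.

Turning from energy to geometry, the hydride comes first. Ir6-H6 passes from 1.60 Å at the outset to 2.04 Å at the top. On Ir6-H6 at the saddle point the forecaster gave 1.73 Å, which is 0.31 Å too short. C4-H6 is 1.20 Å at the top and 1.10 Å at the finish. The guess of 1.55 Å for C4-H6 in the transition structure turned out 0.35 Å too long. At the transition state the hydride lies nearer to carbon than to the metal but still bridges both, and the proton is on the move. At the top the angle Ir6-H6-C4 comes to 150°.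

The proton comes next. N5-H5 moves from 1.02 Å at the outset to 1.15 Å at the top. No length is given for O7-H5 in the transition state, where the method is less sure. At the finish O7-H5 measures 0.98 Å.

The remaining contacts complete the account. O7-C4 runs from 1.23 Å at the outset to 1.34 Å at the top and to 1.42 Å at the finish. At the outset Ir6-N5 is 2.14 Å, at the top 2.10 Å, at the finish 1.95 Å. At the outset Ir6-N2 is 2.09 Å, at the top 2.02 Å, at the finish 2.01 Å. In the arrangement computed, the aromatic ring on C4 faces the ring ligand of Ir6.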